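How far along its path does the saddle point of this step lie, and does the step go with the others of its class?

Let us begin with the groups on and next to the atoms that react, and these can be read straight off the drawing: `C[C@:6]12[C@H](CC#N)C[C@H:2]([N:9]=[N:3]1)[N:1]=[N:4]2>>C[C:6]1=[N:3][N:9]=[CH:2]C[C@H]1CC#N.[N:1]#[N:4]`. C6 carries a methyl group and no hydrogen. Its other three bonds go to N3, to N4 and to a methine carbon. That methine carbon, the neighbour of C6, carries a cyanomethyl group. C2 carries one hydrogen, and its other three bonds go to N9, to N1 and to a methylene carbon, which is joined in turn to the methine carbon. The four nitrogens carry no substituent: each is bonded only to one other nitrogen and to C2 or C6.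

The reactant is therefore a bicycle with C2 and C6 as its bridgeheads, linked by three bridges of two atoms each: N9 and N3, N1 and N4, and the methylene and methine carbons. The nitrogens of each of the first two bridges are drawn with a double bond between them. The first product, `C[C:6]1=[N:3][N:9]=[CH:2]C[C@H]1CC#N`, has one ring of six atoms, made up of C6, N3, N9, C2, the methylene carbon and the methine carbon. It keeps the methyl group on C6, the hydrogen on C2 and the cyanomethyl group on the methine carbon. The second product, `[N:1]#[N:4]`, is dinitrogen, made of N1 and N4.

As drawn, from left to right, this step is a retro-Diels-Alder loss of dinitrogen from the bicyclic adduct of an azine and an alkene.

Two bonds break, C6-N4 and N1-C2, and these release N1 and N4 from the bicycle. N4-N1 rises to a triple bond. C6-N3 rises to a double bond, and C2-N9 rises to a double bond too. N9-N3 drops to a single bond. How far have C6-N4 and N1-C2 gone toward breaking at the saddle point, and how does that compare with the rest of the class?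

How far a bond has come means the share that it has made of its change in Wiberg bond order between the path's two ends; energies are electronic, at B3LYP-D3(BJ)/def2-SVP, in the gas phase, counted from the minimum at the reactant end of the path. The step has a barrier of 9.9 kcal/mol and a reaction energy of -36.2 kcal/mol. The saddle point has C6-N4 at 1.83 Å (bond order 0.54) and N1-C2 at 1.81 Å (bond order 0.57). On the mean the two breaking bonds have come 43% of their way at the saddle point; the 376 steps of its class computed alike show a median of 39%, eight of ten between 36% and 42%: this step lies at the upper edge of that span, within a point of its end. Up to a reaction energy of -35.3 kcal/mol, their median, these steps make up the more downhill half, with saddle points at a median of 38%; the other half at 39%: within a point of each other: in this class the two halves do not part; this step is of the more downhill half. Over 167 classes computed alike the classes' saddle points lie at a median of 26% in the most downhill third of the classes, by their median reaction energies (-107.9 kcal/mol to -35.0 kcal/mol), of 39% in the middle third and of 51% in the third at the uphill end (-7.8 kcal/mol to +38.4 kcal/mol); this step's class, at -35.3 kcal/mol, stands in the first third; for related steps textbooks know this direction, the more downhill the earlier the saddle point, as the Hammond postulate. Eight of ten or more of the steps of this step's class keep within 3 points of its median; allow for as much on a next step of the class.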